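`C[O:5][C:4](C)(O)[CH:6](C)[C:1]#N`

Which ring of atoms carries the change? At the saddle point you have a ring of four reacting atoms, C4, C1, C6 and O5, and the reaction as drawn shows you where they stand: `C[O:5][C:4](C)(O)[CH:6](C)[C:1]#N>>C[O:5][CH:6](C)[C:4](C)(O)[C:1]#N`. In this step a carbon-carbon bond forms, a carbon-oxygen bond forms, a carbon-carbon bond breaks and a carbon-oxygen bond breaks; the steps of its class, steps that start from one molecule, taken from two public data sets and computed anew, all share this pattern of bonds between the same elements. The class takes in which changing bonds share an atom and leaves out all else in a structure; in size the members go up to 10 non-hydrogen atoms. What do you have at the start? You have one molecule built on a single bond between C4 and C6. C4 carries a methyl group, a hydroxyl group and O5, the oxygen of a methoxy group, so it bears no hydrogen. C6 carries a hydrogen, a methyl group and C1, the carbon of the cyano group, whose triple bond runs to nitrogen. Which bonds change? C4-O5 breaks and C6-C1 breaks. C4-C1 forms and C6-O5 forms. What is new in the product? C4 now bears the cyano group next to its methyl and hydroxyl groups, and C6 bears the methoxy group next to its hydrogen and methyl group. The two barriers told here count from the minimum at the reactant end of the path; in this class one molecule passes through the saddle point; all at B3LYP-D3(BJ)/def2-SVP in the gas phase, the geometries and harmonic frequencies too. Zero-point energy is what a molecule's vibrations keep at absolute zero; a barrier takes in its change from starting point to saddle point. For this step the calculation gives 86.1 kcal/mol in electronic energy and 82.9 kcal/mol with zero-point energy: its correction is -3.2 kcal/mol. 92 steps counted for the class: a median correction of -4.3 kcal/mol, four in five between -5.2 kcal/mol and -3.1 kcal/mol; this step's correction lies inside that range. With 4.3 kcal/mol taken off, the electronic barrier met the barrier with zero-point energy within 1.2 kcal/mol in at least four of five counted steps; the same serves for a further step of the class. On this step the rule predicts 81.8 kcal/mol, the calculation finds 82.9 kcal/mol, 1.1 kcal/mol away, inside the margin.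

How often such an estimate holds was counted on some computed cases of the class; for further cases it may hold less often.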